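`FC(F)(F)c1cccc(-c2cccc[c:5]2[N+:4]#[C-:8])c1`

We start at the carbon called C5. It is a ring carbon of a biaryl, and it carries the isocyano group: N4 is bonded to C5, with a formal positive charge, and C8 is the terminal atom, with a formal negative charge. The ring carbon next to C5 carries the second aryl ring, and that ring has a trifluoromethyl group meta to the bond between the two rings. On the page, the step reads `FC(F)(F)c1cccc(-c2cccc[c:5]2[N+:4]#[C-:8])c1>>FC(F)(F)c1cccc(-c2cccc[c:5]2[C:8]#[N:4])c1`.

As drawn, from left to right, this step is a rearrangement of an isocyanide to a nitrile.

Let us go through what the drawing demands. The C5-N4 bond breaks and the C5-C8 bond forms, so the ring carbon changes its partner within the same two-atom group. A triple bond between N4 and C8 is drawn on both sides. The biaryl link and the trifluoromethyl group are drawn unchanged.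

The saddle point and the minima on both sides were optimised at B3LYP-D3(BJ)/def2-SVP, and we treat every other level as a single point on those structures. That leaves us with two open questions. How high is the barrier at each level? And how far apart do the levels place the two ends of the step?

For the energies we need a convention, and here it is: what follows is electronic energy at B3LYP-D3(BJ)/def2-SVP in the gas phase wherever nothing else is named, with each barrier counted from the reactant at its lowest located minimum.

We take the shifts before the barriers, and we begin with the level whose functional appears only once on our board.

Going from B3LYP-D3(BJ)/def2-SVP to ωB97M-V/def2-TZVP//B3LYP-D3(BJ)/def2-SVP, in electronic energy in the gas phase, lowers the barrier, counted from the reactant at its lowest located minimum, by 5.0 kcal/mol.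

Now we come to the pair of levels that share a functional name and differ in basis set.

Going from B3LYP-D3(BJ)/def2-SVP to ωB97X-D/6-311+G(d,p)//B3LYP-D3(BJ)/def2-SVP, in electronic energy in the gas phase, lowers the barrier, counted from the reactant at its lowest located minimum, by 3.7 kcal/mol.

Its partner comes next on the board.

Going from B3LYP-D3(BJ)/def2-SVP to ωB97X-D/def2-TZVP//B3LYP-D3(BJ)/def2-SVP, in electronic energy in the gas phase, lowers the barrier, counted from the reactant at its lowest located minimum, by 3.1 kcal/mol.

With the shifts written down, we turn to the barriers themselves, in the same order of levels. Keeping the structures of the saddle point and of the minima on both sides as B3LYP-D3(BJ)/def2-SVP gave them, the barrier in electronic energy above the reactant at its lowest located minimum in the gas phase is 42.2 kcal/mol at B3LYP-D3(BJ)/def2-SVP, 37.2 kcal/mol at ωB97M-V/def2-TZVP, 38.4 kcal/mol at ωB97X-D/6-311+G(d,p) and 39.1 kcal/mol at ωB97X-D/def2-TZVP.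

That leaves the two ends of the step, the isocyanide and the nitrile as relaxed molecules. We begin on the left of the board with a reaction energy of -19.4 kcal/mol in electronic energy between the separate, relaxed molecules of the two sides at B3LYP-D3(BJ)/def2-SVP in the gas phase. Beside it we write a reaction energy of -20.0 kcal/mol in electronic energy between the separate, relaxed molecules of the two sides at ωB97M-V/def2-TZVP//B3LYP-D3(BJ)/def2-SVP in the gas phase. The next entry is a reaction energy of -21.1 kcal/mol in electronic energy between the separate, relaxed molecules of the two sides at ωB97X-D/6-311+G(d,p)//B3LYP-D3(BJ)/def2-SVP in the gas phase. The board closes with a reaction energy of -20.6 kcal/mol in electronic energy between the separate, relaxed molecules of the two sides at ωB97X-D/def2-TZVP//B3LYP-D3(BJ)/def2-SVP in the gas phase.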